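Start with what the forecaster had in front of it: the two structures, the bonds that change, the level and the medium. It had no number from the calculation, and at this point you have none either. Here is the reaction as drawn: `COc1ccc([C:7]2=[CH:9][C:1](=O)[C:4]2(C)C)cc1>>COc1ccc([C:7]([CH:9]=[C:1]=O)=[C:4](C)C)cc1`.

What can you read off it? On the left, C1, C9, C7 and C4 make a ring of four atoms. C1 carries the carbonyl oxygen, C7 carries the methoxyphenyl group, C4 carries two methyl groups, and C7 is double-bonded to C9. Which bond goes? C1-C4 breaks. On the right, C1-C9 rises to a double bond, C7-C4 rises to a double bond and C9-C7 drops to a single bond.

As drawn, from left to right, this step is an electrocyclic ring opening of a cyclobutenone to a vinylketene.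

So what would you reason from these drawings alone? The forecaster reasoned that losing the four-membered ring and gaining a longer conjugated system would drive the step forward. The forecaster argued that the ketene end would work against that. The forecaster concluded that the two ends would lie close in energy. With the two ends alike, the transition state should sit midway along the bond-breaking coordinate.

And the barrier? The forecaster judged that the substituents would bring it below that of an unsubstituted ring. The two methyl groups on C4 should stabilise the partial radical or cationic character building there as C1-C4 stretches. The methoxyphenyl group on C7 should help spread the developing pi system at the transition state. The forecaster pictured C1-C4 at the transition state as stretched to suit that midway position.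

Keep those three guesses in mind, and turn to the calculation. What stands at the top of the path? The transition state carries a single imaginary frequency of 466i cm-1, and the path runs in one stage.

How high is that top? One convention comes before any energy: the level is ωB97M-V/def2-TZVP//B3LYP-D3(BJ)/def2-SVP in the gas phase and the energies are given in electronic energy, unless something else is named; a barrier is counted from the minimum at the reactant end of the path. What does a surrounding medium do to the climb? Going from the gas phase to the SMD (solvation model based on density) continuum model of toluene at B3LYP-D3(BJ)/def2-SVP, in electronic energy, raises the barrier, counted from the reactant at its lowest located minimum, by 1.4 kcal/mol. Then the second continuum: going from the gas phase to the SMD (solvation model based on density) continuum model of acetonitrile at B3LYP-D3(BJ)/def2-SVP, in electronic energy, raises the barrier, counted from the reactant at its lowest located minimum, by 2.5 kcal/mol.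

Now the climb itself, level by level. With the saddle point and the minima on both sides kept as optimised at B3LYP-D3(BJ)/def2-SVP, the barrier in electronic energy above the minimum at the reactant end of the path in the gas phase comes to 28.3 kcal/mol at B3LYP-D3(BJ)/def2-SVP, 28.7 kcal/mol at B3LYP/6-31G(d), 30.7 kcal/mol at M06-2X/6-311+G(d,p), 29.5 kcal/mol at PBE0-D3(BJ)/def2-TZVP and 31.4 kcal/mol at ωB97M-V/def2-TZVP. The blind forecast of 27.0 kcal/mol for the barrier in electronic energy above the minimum at the reactant end of the path at ωB97M-V/def2-TZVP//B3LYP-D3(BJ)/def2-SVP in the gas phase came out 4.4 kcal/mol too low.

What about the two ends of the path? The opening as drawn comes with a reaction energy of 4.9 kcal/mol in electronic energy between the minima at the two ends of the path at ωB97M-V/def2-TZVP//B3LYP-D3(BJ)/def2-SVP in the gas phase. At this level, those two ends lie further apart in energy than the forecaster guessed, with the vinylketene the higher.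

Turn now to the bond that breaks. The optimised structures show C1-C4 measuring 1.57 Å at the reactant end of the path and C1-C4 measuring 2.13 Å at the transition state. The forecast of 2.05 Å for C1-C4 came out 0.08 Å too short, which counts as a hit.

Lengths are one measure, and the electrons give another. The bond orders are of Wiberg's kind, in the IAO basis and the charges are IAO charges, at B3LYP-D3(BJ)/def2-SVP. For the two atoms of the breaking bond, the path opens with C1 with a charge of 0.36 e at the reactant end of the path and C4 with a charge of -0.01 e. Next stand C1 with a charge of 0.39 e at the transition state and C4 with a charge of -0.04 e.

How far has each bond come? The breaking bond has a C1-C4 bond order of 0.38, and C1-C4 stands at 60% of its change in bond order. Along the rest of the chain you find a C1-C9 bond order of 1.39, a C7-C4 bond order of 1.28 and a C9-C7 bond order of 1.30.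

That leaves the position of the transition state along the path: the blind forecast that the transition state would be central does not hold: the transition state is late.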